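In the reactant `CCC(=O)[C@H:2]([CH:9]=[CH2:5])[N+:4](C)(C)[O-:7]`, C2 bears a hydrogen, the carbonyl group of an ethyl ketone, a vinyl group made of C9 and C5, and the nitrogen N4. N4 carries two methyl groups and the oxygen O7, with a formal positive charge on N4 and a formal negative charge on O7. O7 and the methylene end C5 stand at the two ends of the chain O7, N4, C2, C9, C5. The step as drawn is `CCC(=O)[C@H:2]([CH:9]=[CH2:5])[N+:4](C)(C)[O-:7]>>CCC(=O)/[CH:2]=[CH:9]/[CH2:5][O:7][N:4](C)C`. As drawn, from left to right, this step is a [2,3]-Meisenheimer rearrangement of an allylic amine oxide. C5-O7 forms and C2-N4 breaks. C9-C2 rises to a double bond and C5-C9 drops to a single bond, as the product `CCC(=O)/C=C/CON(C)C` shows.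

The saddle point and the minima on both sides were optimised at B3LYP-D3(BJ)/def2-SVP in the gas phase, and every other level is a single point on those structures. The transition state is s-cis, with the oxygen of the non-reacting carbonyl group on the same side of its bond to C2 as the forming double bond C9-C2. How high is the barrier at the level of the optimisation? What does each other level give for this saddle point, and how far does each value stand from the first one? What reaction energy belongs to each level?

Unless the sentence names something else, read every energy as electronic energy at B3LYP-D3(BJ)/def2-SVP in the gas phase and every barrier as measured from the reactant at its lowest located minimum. For this step the calculation finds a barrier that comes to 8.8 kcal/mol in electronic energy above the reactant at its lowest located minimum at B3LYP-D3(BJ)/def2-SVP in the gas phase. The opening single point keeps the basis set and gives a barrier that comes to 8.7 kcal/mol in electronic energy above the reactant at its lowest located minimum at B3LYP/def2-SVP//B3LYP-D3(BJ)/def2-SVP in the gas phase. A change of basis set then gives a barrier that comes to 9.0 kcal/mol in electronic energy above the reactant at its lowest located minimum at B3LYP-D3(BJ)/def2-TZVP//B3LYP-D3(BJ)/def2-SVP in the gas phase. Another functional on that basis set gives a barrier that comes to 12.1 kcal/mol in electronic energy above the reactant at its lowest located minimum at PBE0-D3(BJ)/def2-TZVP//B3LYP-D3(BJ)/def2-SVP in the gas phase. The remaining two single points share a functional. One of them gives a barrier that comes to 14.9 kcal/mol in electronic energy above the reactant at its lowest located minimum at ωB97X-D/def2-SVP//B3LYP-D3(BJ)/def2-SVP in the gas phase, and the other gives a barrier that comes to 15.5 kcal/mol in electronic energy above the reactant at its lowest located minimum at ωB97X-D/6-311+G(d,p)//B3LYP-D3(BJ)/def2-SVP in the gas phase.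

Now the reaction energies, level by level in the same order. The calculation starts from a reaction energy of -17.9 kcal/mol in electronic energy between the reactant and the product, each at its lowest located minimum at B3LYP-D3(BJ)/def2-SVP in the gas phase. Next in line stand a reaction energy of -23.5 kcal/mol in electronic energy between the reactant and the product, each at its lowest located minimum at B3LYP/def2-SVP//B3LYP-D3(BJ)/def2-SVP in the gas phase and a reaction energy of -15.3 kcal/mol in electronic energy between the reactant and the product, each at its lowest located minimum at B3LYP-D3(BJ)/def2-TZVP//B3LYP-D3(BJ)/def2-SVP in the gas phase. Then comes a reaction energy of -15.4 kcal/mol in electronic energy between the reactant and the product, each at its lowest located minimum at PBE0-D3(BJ)/def2-TZVP//B3LYP-D3(BJ)/def2-SVP in the gas phase. The remaining pair consists of a reaction energy of -18.3 kcal/mol in electronic energy between the reactant and the product, each at its lowest located minimum at ωB97X-D/def2-SVP//B3LYP-D3(BJ)/def2-SVP in the gas phase and a reaction energy of -14.2 kcal/mol in electronic energy between the reactant and the product, each at its lowest located minimum at ωB97X-D/6-311+G(d,p)//B3LYP-D3(BJ)/def2-SVP in the gas phase.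

How far, then, does each barrier stand from the value at the level of the optimisation? For the opening single point, from B3LYP-D3(BJ)/def2-SVP to B3LYP/def2-SVP//B3LYP-D3(BJ)/def2-SVP the barrier, counted from the reactant at its lowest located minimum, moves by 0.1 kcal/mol: the two values count as about the same; both barriers are in electronic energy in the gas phase. With the change of basis set, from B3LYP-D3(BJ)/def2-SVP to B3LYP-D3(BJ)/def2-TZVP//B3LYP-D3(BJ)/def2-SVP the barrier, counted from the reactant at its lowest located minimum, moves by 0.2 kcal/mol: the two values count as about the same; both barriers are in electronic energy in the gas phase. For the next single point in the order, from B3LYP-D3(BJ)/def2-SVP to PBE0-D3(BJ)/def2-TZVP//B3LYP-D3(BJ)/def2-SVP the barrier, counted from the reactant at its lowest located minimum, rises by 3.3 kcal/mol; both barriers are in electronic energy in the gas phase. The remaining pair comes in the same sequence as above. In the one case, from B3LYP-D3(BJ)/def2-SVP to ωB97X-D/def2-SVP//B3LYP-D3(BJ)/def2-SVP the barrier, counted from the reactant at its lowest located minimum, rises by 6.1 kcal/mol; both barriers are in electronic energy in the gas phase. In the other, from B3LYP-D3(BJ)/def2-SVP to ωB97X-D/6-311+G(d,p)//B3LYP-D3(BJ)/def2-SVP the barrier, counted from the reactant at its lowest located minimum, rises by 6.7 kcal/mol; both barriers are in electronic energy in the gas phase.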